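In `c1coc([C@H:3]([F:5])[CH2:6][SiH3:2])n1` the carbon C3 bears the fluorine F5, one hydrogen and the oxazole ring, and the neighbouring methylene carbon C6 bears the silyl group around Si2. The oxazole ring is attached through its carbon between oxygen and nitrogen. The step as drawn is `c1coc([C@H:3]([F:5])[CH2:6][SiH3:2])n1>>[F:5][SiH3:2].c1coc([CH:3]=[CH2:6])n1`. Si2-F5 forms, while Si2-C6 and C3-F5 break, and C6-C3 rises to a double bond. The product side of the arrow thus holds both the silicon-fluorine compound `F[SiH3]` and `[CH2:6]=[CH:3]c1ncco1`, with the oxazole ring still on C3. The step drawn here, read from left to right, is a four-centre beta-elimination of a 2-substituted ethylsilane.

From the structures one would expect silicon to govern the timing. The forecaster reasoned that Si2 could readily accept a fifth ligand. It expected F5 to begin binding to Si2 while C3-F5 stretched. It reasoned that Si2-C6 would need to break only once the new silicon-fluorine bond was established. The forecaster judged C3-F5 to be the strongest bond broken, and it expected that bond to change earlier than Si2-C6. The path was expected to run in two stages: a fluorine transfer giving a hypervalent silicon, then collapse with loss of Si2-C6. The transition state should be central, roughly midway between the two ends. Positive character developing at C3 should be stabilised by the oxazole ring and by the silicon on C6. The four-centre arrangement would still impose an intrinsic cost on the barrier.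

For the path itself, unless something else is named, an energy here is an electronic energy at B3LYP-D3(BJ)/def2-SVP in the gas phase, and a barrier is counted from the minimum at the reactant end of the path. As for the bonds, the bond orders are of Wiberg's kind, in the IAO basis. The atom to watch on the climb is F5, bound to C3 in the reactant and to Si2 in the product. 25% into the stretch of the path in which the bonds change, the electronic energy at B3LYP-D3(BJ)/def2-SVP in the gas phase stands at 18.2 kcal/mol above the minimum at the reactant end of the path; Si2-F5 is 2.11 Å long (bond order 0.15), Si2-C6 is 1.95 Å long (0.81), C3-F5 is 1.58 Å long (0.68).

Where on this stretch does the transition state lie? The transition state lies at 50% of the stretch of the path in which the bonds change. The blind forecast that the transition state would be central holds: the three forming and breaking bonds have made 50% of their change in bond order at the transition state, on average: by that measure (under 40% early, over 60% late) it is central; where it lies on the way, in per cent of the stretch, is another measure.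

Do C3-F5 and Si2-C6 change together or one after the other? The blind forecast that C3-F5 would change before Si2-C6 along the path holds: along the path Si2-C6 lags behind C3-F5. C3-F5 is half changed at 42% of the stretch of the path in which the bonds change, and Si2-C6 is half changed at 58% of that stretch. On the form of the path, the blind forecast that the path would run in two stages does not hold: along the path the bonds change in one stage.

How high is the saddle point? The calculation gives a barrier of 30.8 kcal/mol in electronic energy above the minimum at the reactant end of the path at ωB97M-V/def2-TZVP//B3LYP-D3(BJ)/def2-SVP in the gas phase. The path's own profile has a barrier of 31.1 kcal/mol in electronic energy above the minimum at the reactant end of the path at B3LYP-D3(BJ)/def2-SVP in the gas phase. The blind forecast of 31.0 kcal/mol for the barrier in electronic energy above the minimum at the reactant end of the path at B3LYP-D3(BJ)/def2-SVP in the gas phase lies 0.1 kcal/mol under the calculated value and counts as a hit.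

On the descent, the atom to look at is Si2, with its bonds to F5 and C6. 99% into the stretch of the path in which the bonds change, the electronic energy at B3LYP-D3(BJ)/def2-SVP in the gas phase stands at 4.6 kcal/mol above the minimum at the reactant end of the path; Si2-F5 is 1.65 Å long (bond order 0.67), Si2-C6 is 2.67 Å long (0.09), C3-F5 is 2.38 Å long (0.02). At 99% of that stretch the path is not yet at its end: the energy there lies 23.5 kcal/mol above the minimum at the product end of the path. The step has a reaction energy of -18.9 kcal/mol in electronic energy between the minima at the two ends of the path at B3LYP-D3(BJ)/def2-SVP in the gas phase.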